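The chloro member: `Clc1ccc([C:9]#[N+:6][S-:7])cc1.Cl[C:8]#[CH:5]>>Clc1ccc(-[c:9]2[n:6][s:7][cH:5][c:8]2Cl)cc1`. The methyl member: `Clc1ccc([C:9]#[N+:6][S-:7])cc1.C[C:8]#[CH:5]>>C[c:8]1[c:9](-c2ccc(Cl)cc2)[n:6][s:7][cH:5]1`. One class holds both reactions shown: taken from left to right as drawn, either one is a 1,3-dipolar cycloaddition of a nitrile sulfide to an alkyne.

One swap separates the two: the chlorine atom on C8 in the chloro member is a methyl group on C8 in the methyl member. Left-hand side, both members: the same nitrile sulfide, with a para-chlorophenyl group on C9, C9 triple-bonded to N6 and N6 bonded to S7, a formal plus charge on N6 and a formal minus charge on S7. Its partner is a terminal alkyne, C8 triple-bonded to C5, with a hydrogen on C5 and the varied group on C8. Right-hand side, both members: one neutral five-membered ring, running C9, N6, S7, C5, C8 and back to C9. Two bonds form: C9-C8 and S7-C5. Nothing is severed outright. What is gone is the two triple bonds, C9-N6 and C8-C5, each drawn as a ring bond on the right-hand side, and the formal charges on N6 and S7. The varied group sits on C8 on both sides, directly on an atom whose bonds change: on the left-hand side on an alkyne carbon, on the right-hand side on a ring carbon bonded to C9 and C5.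

Which member has the lower, that is the more negative, reaction energy is said only for differences above 1.0 kcal/mol; both reaction energies are defined alike: the difference between the separate, relaxed molecules of the two sides, with the left-hand side subtracted; only the kind of energy changes; level and medium stay B3LYP-D3(BJ)/def2-SVP and the gas phase; the structures of reactants and products were optimised once, at B3LYP-D3(BJ)/def2-SVP, and their harmonic frequencies come from that level too; the zero-point-corrected energy of a molecule is its electronic energy together with what its harmonic vibrations hold at absolute zero. The chloro member's reaction energy in electronic energy amounts to -84.2 kcal/mol, the methyl member's to -77.2 kcal/mol: a difference of 7.0 kcal/mol, and the chloro member lies lower. Taken in the zero-point-corrected energy, the reaction energy is -80.3 kcal/mol in the chloro member's case and -72.7 kcal/mol in the methyl member's; the difference comes to 7.6 kcal/mol, and the lower value belongs to the chloro member. The methyl member's reaction energy less the chloro member's equals the energy of an exchange on paper, in which the methyl member's reaction runs forwards and the chloro member's backwards. As the kind of energy changes, the chloro member's reaction energy shifts by +3.9 kcal/mol, the methyl member's by +4.5 kcal/mol; the difference was +7.0 kcal/mol and becomes +7.6 kcal/mol: a change of 0.6 kcal/mol. For this class the count runs over 363 pairs, which draw on 281 reactions: a pair's difference changes by a median of 0.1 kcal/mol, against 4.0 kcal/mol for a reaction energy alone, both as sizes; in eight pairs out of ten the change is 0.3 kcal/mol or less; a lower member can be named in electronic energy in 186 pairs: in the zero-point-corrected energy the same member is lower in 178, the other in none, and the call is too close in 8; this pair is part of that count. If the pair is a new one of this class, the difference in electronic energy is kept as the estimate in the zero-point-corrected energy, with 0.3 kcal/mol either way covering eight cases out of ten; of the 186 ranked pairs the ranking survives in 178; the 0.1 kcal/mol of a difference compares with 4.0 kcal/mol for a reaction energy on its own: at least double; what is measured is the change of the kind of energy, not the error of the harmonic treatment. Carried over unchanged, this pair's difference would be off by 0.6 kcal/mol, outside the 0.3 kcal/mol allowed; the chloro member stays the lower member, in electronic energy and in the zero-point-corrected energy.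

How often such an estimate holds was counted on some computed cases of the class; for further cases it may hold less often.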